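Which groups sit on the reacting carbons? The molecule is `C[Si:8](C)(C)[C@@H:2]1[CH:4]=[CH:3][CH:5]=[C:7]1C(F)F`. Its ring has five members. C2 is the one ring carbon without a double bond, and it carries the trimethylsilyl group and a hydrogen. Its two ring neighbours differ: C4 carries a hydrogen, while C7 carries the difluoromethyl group. The remaining ring carbons, C3 and C5, each carry a hydrogen and link C4 to C7.

Where can the silicon go from C2? It has two neighbouring ring carbons to reach, and each one defines a path.

Path 1 takes the silicon to C4, the neighbour with the hydrogen: `C[Si:8](C)(C)[C@@H:2]1[CH:4]=[CH:3][CH:5]=[C:7]1C(F)F>>C[Si:8](C)(C)[C@H:4]1[CH:2]=[C:7](C(F)F)[CH:5]=[CH:3]1`. Si8-C4 forms and Si8-C2 breaks. C2-C7 and C3-C5 each rise to a double bond, while C4-C3 and C5-C7 each drop to a single bond. In the product, `C[Si:8](C)(C)[C@@H:4]1[CH:3]=[CH:5][C:7](C(F)F)=[CH:2]1`, C4 bears the silicon and a hydrogen, and the difluoromethyl group stays on C7.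

Path 2 takes the silicon to C7, the neighbour with the difluoromethyl group: `C[Si:8](C)(C)[C@H:2]1[CH:4]=[CH:3][CH:5]=[C:7]1C(F)F>>C[Si:8](C)(C)[C@@:7]1(C(F)F)[CH:2]=[CH:4][CH:3]=[CH:5]1`. The reactant is drawn here as the mirror image of the reactant above, but either enantiomer can take either path. Si8-C7 forms and Si8-C2 breaks. C2-C4 and C5-C3 each rise to a double bond, while C7-C5 and C3-C4 each drop to a single bond. In the product, `C[Si:8](C)(C)[C:7]1(C(F)F)[CH:2]=[CH:4][CH:3]=[CH:5]1`, C7 bears both the silyl group and the difluoromethyl group.

What should tell the two directions apart? The forecaster reasoned that the difluoromethyl group would hardly separate them electronically. It reasoned that silicon arriving at C7 would have to press against that group. The forecaster argued that two large groups on one tetrahedral ring carbon would push that transition state up. Silicon arriving at C4 would meet a hydrogen alone. The forecaster expected that path 1 would have the lower barrier, and that the shift onto C7 would carry an extra price for building a quaternary centre.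

Energies are given in electronic energy at ωB97M-V/def2-TZVP//B3LYP-D3(BJ)/def2-SVP in the gas phase, unless something else is named, and a barrier is counted from the reactant at its lowest located minimum. The barriers themselves: the blind forecast that path 1 would have the lower barrier holds: the barrier in electronic energy above the reactant at its lowest located minimum at ωB97M-V/def2-TZVP//B3LYP-D3(BJ)/def2-SVP in the gas phase on path 2, 15.3 kcal/mol, is higher than that on path 1, 13.0 kcal/mol. The barrier in electronic energy above the reactant at its lowest located minimum at ωB97M-V/def2-TZVP//B3LYP-D3(BJ)/def2-SVP in the gas phase of path 1 lies 2.3 kcal/mol below that of path 2. Path 1 is favoured over path 2, of the paths computed. As for the size of the gap, the blind forecast of 3.0 kcal/mol for the gap by which path 1 would lie below the other, both barriers taken in electronic energy above the reactant at its lowest located minimum at ωB97M-V/def2-TZVP//B3LYP-D3(BJ)/def2-SVP in the gas phase, came out 0.7 kcal/mol too large, which counts as a hit.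

What do the two transition states look like? Bond orders are Wiberg bond orders in the IAO basis, at B3LYP-D3(BJ)/def2-SVP. On path 1 the optimised saddle point shows 2.21 Å for Si8-C4 and 2.24 Å for Si8-C2 at the transition state of path 1. Si8-C2 and Si8-C4 are about equally far along at the transition state of path 1.

Path 2 has the same kind of structure, with silicon held between C2 and its other neighbour. Its saddle point shows 2.29 Å for Si8-C7 and 2.20 Å for Si8-C2 at the transition state of path 2. At the transition state of path 2, Si8-C2 and Si8-C7 are about equally far along.

How do the two structures compare? The bond that breaks on both paths is the natural place to begin: Si8-C2 at the transition state of path 1, 2.24 Å, is longer than that bond at the transition state of path 2, 2.20 Å. Progress along the two changing bonds comes next, and here the mean share of their change in bond order that the two forming and breaking bonds have made at the transition state of path 2, 46%, is smaller than that at the transition state of path 1, 54%. On the balance between those bonds, the synchronicity at the transition state of path 2, 0.95, and that at the transition state of path 1, 0.96, are about the same. For the place of the saddle point on the way from reactant to product, the transition state is central in both paths.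

What about the two products? The reaction energy in electronic energy between the separate, relaxed molecules of the two sides at ωB97M-V/def2-TZVP//B3LYP-D3(BJ)/def2-SVP in the gas phase on path 2, 1.4 kcal/mol, and that on path 1, 1.1 kcal/mol, are about the same.

And the barriers at the level of the geometries? The barrier in electronic energy above the reactant at its lowest located minimum at B3LYP-D3(BJ)/def2-SVP in the gas phase on path 2, 16.4 kcal/mol, is higher than that on path 1, 15.0 kcal/mol.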